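Which bonds have to be made and which broken in `[CH:1]#[N+:6][S-:5].COC(=O)[C:4]#[N:8]>>COC(=O)[c:4]1[s:5][n:6][cH:1][n:8]1`? As drawn, from left to right, this step is a 1,3-dipolar cycloaddition of a nitrile sulfide to a cyano group.

You make two new bonds, C1-N8 and S5-C4. And what do you break outright? Nothing: no atom leaves, and every atom of both molecules stands in the product. Now take the partners one at a time. One is the nitrile sulfide, a chain of three heavy atoms, with a triple bond C1-N6, a formal plus charge on N6 and a formal minus charge on S5. What sits at its reacting ends? C1 carries a hydrogen, and S5 has no further substituent. The other partner is methyl cyanoformate, in which C4 bears the methyl ester group and is triple-bonded to N8. And on the right-hand side? You have one neutral molecule with a five-membered ring. C1-N6 and N8-C4 are triple bonds in the reactants and double bonds in a Kekulé drawing of that ring. The formal charges on N6 and S5 are gone.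

In this class two molecules become one; for both reaction energies the reactant side's energy is taken off the product side's: a difference between the separate, relaxed molecules of the two sides; the level is B3LYP-D3(BJ)/def2-SVP in the gas phase, for geometries and harmonic frequencies too; free energies are for ideal gases at 298.15 K, each species at 1 atm. For this step the calculation gives a reaction energy of -60.5 kcal/mol in electronic energy and of -43.8 kcal/mol in free energy: its correction is +16.7 kcal/mol. The entropy term alone comes to +13.4 kcal/mol: the product is one molecule where two moved and turned freely, and that motion is now vibration; the remaining +3.3 kcal/mol of the correction comes from zero-point energy and thermal enthalpy. Over 22,021 computed steps of every class in which two molecules become one (up to 28 non-hydrogen atoms), the correction has a median of +18.1 kcal/mol, and four in five lie between +16.1 kcal/mol and +19.7 kcal/mol; without a class to go by, the estimate is the electronic reaction energy plus 18.1 kcal/mol, give or take 2.0 kcal/mol. The margin is too narrow for some kinds of joining, though, whose correction is only about 15 kcal/mol. Within the class, over 61 counted steps, the correction has its median at +17.4 kcal/mol; +16.4 kcal/mol to +18.3 kcal/mol holds four of five; this step's own correction lies inside that range. Knowing the class sharpens the estimate: add 17.4 kcal/mol to the electronic reaction energy of a further step to reach the one in free energy, margin 1.0 kcal/mol, that range's farthest reach from its median; such a margin covers the correction alone and says nothing of how accurate either reaction energy is. This step by the coarser rule: -42.4 kcal/mol, against -43.8 kcal/mol from the calculation, a gap of 1.4 kcal/mol, inside that rule's margin of 2.0 kcal/mol. With the class's median instead, -60.5 kcal/mol plus 17.4 kcal/mol makes -43.1 kcal/mol, 0.7 kcal/mol away from the computed -43.8 kcal/mol, inside the class's margin of 1.0 kcal/mol; here the class's rule comes nearer.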